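`C/[CH:4]=[CH:8]/[CH:3]=[CH2:1].O=[N+]([O-])/[CH:9]=[CH:2]/C(F)(F)F`

A methyl group sits on C4, one end of the four-carbon chain in `C/[CH:4]=[CH:8]/[CH:3]=[CH2:1]`, while the other end, C1, is a methylene end with no group on it. In `O=[N+]([O-])/[CH:9]=[CH:2]/C(F)(F)F` the nitro group sits on C9 and the trifluoromethyl group on C2, the two carbons of the double bond. Drawn whole, the step reads `C/[CH:4]=[CH:8]/[CH:3]=[CH2:1].O=[N+]([O-])/[CH:9]=[CH:2]/C(F)(F)F>>C[C@@H:4]1[CH:8]=[CH:3][CH2:1][C@H:9]([N+](=O)[O-])[C@H:2]1C(F)(F)F`. C1-C9 forms and C4-C2 forms, so a six-membered ring closes in the product. C3-C8 rises to a double bond. C1-C3 drops to a single bond, C8-C4 drops to a single bond, and C9-C2 drops to a single bond. The step drawn here, read from left to right, is a Diels-Alder reaction.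

At the saddle point the reacting atoms form a ring of six atoms, and the arrangement is endo, with nitro as the reference group. This saddle point and the minima on both sides were optimised at B3LYP-D3(BJ)/def2-SVP in gas phase, and every other level here is a single point on those geometries. What does each of the other levels make of the barrier? And what is the barrier at each?

Throughout, energies are given in electronic energy at B3LYP-D3(BJ)/def2-SVP in the gas phase and a barrier is counted from the separated molecules, unless something else is named. Two levels keep the functional of the geometry's own level and change the basis set. For the opening case, with B3LYP-D3(BJ)/def2-SVP as the reference, B3LYP-D3(BJ)/def2-TZVP//B3LYP-D3(BJ)/def2-SVP gives a barrier, counted from the separated molecules, that is 5.9 kcal/mol higher, in electronic energy in the gas phase. For the second basis set, with B3LYP-D3(BJ)/def2-SVP as the reference, B3LYP-D3(BJ)/6-31G(d)//B3LYP-D3(BJ)/def2-SVP moves the barrier, counted from the separated molecules, by no more than 0.3 kcal/mol, in electronic energy in the gas phase: the two values count as about the same. The remaining two levels keep that second basis set and change the name in front of it. In the third case, with B3LYP-D3(BJ)/def2-SVP as the reference, B3LYP/6-31G(d)//B3LYP-D3(BJ)/def2-SVP gives a barrier, counted from the separated molecules, that is 11.5 kcal/mol higher, in electronic energy in the gas phase. In the fourth, with B3LYP-D3(BJ)/def2-SVP as the reference, M06-2X/6-31G(d)//B3LYP-D3(BJ)/def2-SVP gives a barrier, counted from the separated molecules, that is 1.7 kcal/mol higher, in electronic energy in the gas phase.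

Now the barriers themselves, in the same order. The starting point of the comparison is a barrier that comes to 4.8 kcal/mol in electronic energy above the separated molecules at B3LYP-D3(BJ)/def2-SVP in the gas phase. The opening single point yields a barrier that comes to 10.7 kcal/mol in electronic energy above the separated molecules at B3LYP-D3(BJ)/def2-TZVP//B3LYP-D3(BJ)/def2-SVP in the gas phase. Next comes a barrier that comes to 4.5 kcal/mol in electronic energy above the separated molecules at B3LYP-D3(BJ)/6-31G(d)//B3LYP-D3(BJ)/def2-SVP in the gas phase. The third single point brings a barrier that comes to 16.3 kcal/mol in electronic energy above the separated molecules at B3LYP/6-31G(d)//B3LYP-D3(BJ)/def2-SVP in the gas phase. The fourth closes the series with a barrier that comes to 6.5 kcal/mol in electronic energy above the separated molecules at M06-2X/6-31G(d)//B3LYP-D3(BJ)/def2-SVP in the gas phase.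

What energy separates `C[C@@H]1C=CC[C@H]([N+](=O)[O-])[C@H]1C(F)(F)F` from the two reactants? The geometry's own level yields a reaction energy of -52.1 kcal/mol in electronic energy between the separate, relaxed molecules of the two sides at B3LYP-D3(BJ)/def2-SVP in the gas phase. The opening single point has a reaction energy of -41.8 kcal/mol in electronic energy between the separate, relaxed molecules of the two sides at B3LYP-D3(BJ)/def2-TZVP//B3LYP-D3(BJ)/def2-SVP in the gas phase. Next stands a reaction energy of -50.9 kcal/mol in electronic energy between the separate, relaxed molecules of the two sides at B3LYP-D3(BJ)/6-31G(d)//B3LYP-D3(BJ)/def2-SVP in the gas phase. The third single point brings a reaction energy of -39.6 kcal/mol in electronic energy between the separate, relaxed molecules of the two sides at B3LYP/6-31G(d)//B3LYP-D3(BJ)/def2-SVP in the gas phase. The fourth has a reaction energy of -58.3 kcal/mol in electronic energy between the separate, relaxed molecules of the two sides at M06-2X/6-31G(d)//B3LYP-D3(BJ)/def2-SVP in the gas phase. Outside that comparison, ωB97M-V/def2-TZVP, which benchmarks usually find more accurate, gives this step a barrier of 12.8 kcal/mol and a reaction energy of -52.4 kcal/mol on the same geometries.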